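`c1ccc([N-:1][N+:8]#[CH:3])cc1.COC(=O)OC[C:2]#[CH:5]>>COC(=O)OC[c:2]1[n:1](-c2ccccc2)[n:8][cH:3][cH:5]1`

`c1ccc([N-:1][N+:8]#[CH:3])cc1.FC(F)(F)C[C:2]#[CH:5]>>FC(F)(F)C[c:2]1[n:1](-c2ccccc2)[n:8][cH:3][cH:5]1`

Taken from left to right as drawn, the one reaction is a 1,3-dipolar cycloaddition of a nitrile imine to an alkyne and so is the other.

The single change between the two structures is one group: the methoxycarbonyloxy member carries a methoxycarbonyloxy group where the trifluoromethyl member carries a trifluoromethyl group. On the left-hand side of each reaction stand two molecules. One is the same in both members: a chain of C3, N8 and N1, with a hydrogen on C3, a triple bond C3-N8, a formal positive charge on N8, a formal negative charge on N1 and a phenyl ring on N1. The other is a terminal alkyne with a triple bond C5-C2, a hydrogen on C5 and a methylene carbon on C2. On the right-hand side of each reaction stands one molecule, a ring of five atoms running N1, N8, C3, C5, C2, with no formal charges. This side has two bonds that the left-hand side lacks, C3-C5 and N1-C2, new bonds that close the ring. No bond breaks: each pair of atoms bonded on the left-hand side remains bonded on the right-hand side, and C3-N8 and C5-C2, triple on the left-hand side, stand as ring bonds on the right-hand side. The changed group sits on the methylene carbon on both sides. That methylene carbon is bonded to C2, an atom whose bonds change, and it is the one carbon between the group and C2, in the alkyne and in the ring alike.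

Right-hand side less left-hand side, taken between the separate, relaxed molecules of the two sides: that is either member's reaction energy; reactants and products keep the structures optimised at B3LYP-D3(BJ)/def2-SVP, at whichever level their energy is computed; lower means more negative or less positive, and a lower member is named only where the two differ by more than 1.0 kcal/mol; gas phase and electronic energy are common to the four reaction energies. At B3LYP/def2-SVP, -104.1 kcal/mol is computed as the reaction energy of the methoxycarbonyloxy member, -101.7 kcal/mol as that of the trifluoromethyl member; the methoxycarbonyloxy member's reaction energy is the lower of the two, by 2.4 kcal/mol. For the reaction energy at B3LYP-D3(BJ)/def2-SVP the calculation returns -112.0 kcal/mol for the methoxycarbonyloxy member and -109.5 kcal/mol for the trifluoromethyl member; the two differ by 2.5 kcal/mol, with the methoxycarbonyloxy member the lower. On paper, the trifluoromethyl member's reaction forwards and the methoxycarbonyloxy member's backwards add up to an exchange, whose energy is the trifluoromethyl member's reaction energy less the methoxycarbonyloxy member's. As the level changes, the methoxycarbonyloxy member's reaction energy shifts by -7.9 kcal/mol, the trifluoromethyl member's by -7.8 kcal/mol; the difference between the two changes by 0.1 kcal/mol, from +2.4 kcal/mol to +2.5 kcal/mol. The count for this class covers 114 pairs built from 136 reactions: the median sizes are 7.9 kcal/mol for the shift of a reaction energy and 0.5 kcal/mol for the change of a difference; in eight pairs out of ten the change stays at 1.4 kcal/mol or less; ranking is possible at B3LYP/def2-SVP for 94 pairs: at B3LYP-D3(BJ)/def2-SVP the ranking comes out the same in 85, opposite in none, too close to call in 9; this pair is part of that count. In the case of one more pair from this class, the difference at B3LYP/def2-SVP is kept as the estimate at B3LYP-D3(BJ)/def2-SVP, with 1.4 kcal/mol either way covering eight cases out of ten; in 85 of the 94 ranked pairs the lower member stays the same; the 0.5 kcal/mol of a difference compares with 7.9 kcal/mol for a reaction energy on its own: at least double; what is measured is the change of level, not the error of either level. For this pair the rule is off by 0.1 kcal/mol, a miss within the 1.4 kcal/mol that covers eight pairs in ten; and the methoxycarbonyloxy member keeps the lower reaction energy from B3LYP/def2-SVP to B3LYP-D3(BJ)/def2-SVP.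

How often such an estimate holds was counted on some computed cases of the class; for further cases it may hold less often.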